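`COC(=O)[C:9](C(C)=O)=[N+:5]=[N-:7].C[C:3]#[C:4]C(F)F`

Can you show me how the barrier for this diazo compound and this alkyne differs from one level of theory to another?

Gladly, and we start from the drawing, before any energy. The diazo carbon C9 carries two groups, a methyl ester and an acetyl group, and it is joined to N5, which is joined to the end nitrogen N7. In the alkyne, C3 carries a methyl group and C4 carries a difluoromethyl group. Here is the step: `COC(=O)[C:9](C(C)=O)=[N+:5]=[N-:7].C[C:3]#[C:4]C(F)F>>COC(=O)[C@:9]1(C(C)=O)[N:5]=[N:7][C:3](C)=[C:4]1C(F)F`. As drawn, from left to right, this step is a 1,3-dipolar cycloaddition of a diazo compound to an alkyne.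

Read the product and you see that two bonds form: C9-C4 joins the carbon with the ester and acetyl groups to the carbon with the difluoromethyl group, and N7-C3 joins the end nitrogen to the carbon with the methyl group. C9-N5 drops to a single bond, and C4-C3, a triple bond in the alkyne, is drawn double in the product. At the saddle point the reacting atoms form a ring of five atoms.

The saddle point and the minima on both sides were optimised at B3LYP-D3(BJ)/def2-SVP in the gas phase, and each other level here is a single point on those same geometries. That leaves three things to ask. What does going to each other level do to the barrier? How high is the barrier at each level? And what reaction energy does each level give?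

From here on, unless the sentence names something else, read every energy as electronic energy at B3LYP-D3(BJ)/def2-SVP in the gas phase and every barrier as measured from the complex of the two partners. Let us take the shifts now, beginning with the two levels that share their basis set with the geometry's own. Set against B3LYP-D3(BJ)/def2-SVP, PBE0-D3(BJ)/def2-SVP//B3LYP-D3(BJ)/def2-SVP lowers the barrier, counted from the complex of the two partners, by 1.2 kcal/mol; both barriers are in electronic energy in the gas phase. Set against B3LYP-D3(BJ)/def2-SVP, ωB97X-D/def2-SVP//B3LYP-D3(BJ)/def2-SVP raises the barrier, counted from the complex of the two partners, by 3.0 kcal/mol; both barriers are in electronic energy in the gas phase.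

Now come the two levels with another basis set. Set against B3LYP-D3(BJ)/def2-SVP, ωB97X-D/6-311+G(d,p)//B3LYP-D3(BJ)/def2-SVP raises the barrier, counted from the complex of the two partners, by 3.7 kcal/mol; both barriers are in electronic energy in the gas phase. Set against B3LYP-D3(BJ)/def2-SVP, M06-2X/6-311+G(d,p)//B3LYP-D3(BJ)/def2-SVP raises the barrier, counted from the complex of the two partners, by 3.7 kcal/mol; both barriers are in electronic energy in the gas phase.

Next, the barriers themselves, in the same order, with the geometry's own level at the head. The calculation starts from a 26.4 kcal/mol barrier at B3LYP-D3(BJ)/def2-SVP in the gas phase, in electronic energy, above the complex of the two partners. The same structures then carry a 25.2 kcal/mol barrier at PBE0-D3(BJ)/def2-SVP//B3LYP-D3(BJ)/def2-SVP in the gas phase, in electronic energy, above the complex of the two partners. Next comes a 29.4 kcal/mol barrier at ωB97X-D/def2-SVP//B3LYP-D3(BJ)/def2-SVP in the gas phase, in electronic energy, above the complex of the two partners. After it stands a 30.1 kcal/mol barrier at ωB97X-D/6-311+G(d,p)//B3LYP-D3(BJ)/def2-SVP in the gas phase, in electronic energy, above the complex of the two partners. The list closes with a 30.1 kcal/mol barrier at M06-2X/6-311+G(d,p)//B3LYP-D3(BJ)/def2-SVP in the gas phase, in electronic energy, above the complex of the two partners.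

Last, the two ends of the path, the complex of the partners and the ring product, taken level by level in that order. The geometry's own level assigns the step a -29.3 kcal/mol reaction energy at B3LYP-D3(BJ)/def2-SVP in the gas phase, in electronic energy, between the minima at the two ends of the path. The second entry is a -38.0 kcal/mol reaction energy at PBE0-D3(BJ)/def2-SVP//B3LYP-D3(BJ)/def2-SVP in the gas phase, in electronic energy, between the minima at the two ends of the path. The third is a -35.7 kcal/mol reaction energy at ωB97X-D/def2-SVP//B3LYP-D3(BJ)/def2-SVP in the gas phase, in electronic energy, between the minima at the two ends of the path. The fourth is a -32.3 kcal/mol reaction energy at ωB97X-D/6-311+G(d,p)//B3LYP-D3(BJ)/def2-SVP in the gas phase, in electronic energy, between the minima at the two ends of the path. The step closes with a -30.0 kcal/mol reaction energy at M06-2X/6-311+G(d,p)//B3LYP-D3(BJ)/def2-SVP in the gas phase, in electronic energy, between the minima at the two ends of the path.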